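`C[C:9](C)=[C:2](N)[CH:7]=[C:6](N)N`

The bonds to make and break here lie among C2, C6, C7 and C9 of this reaction: `C[C:9](C)=[C:2](N)[CH:7]=[C:6](N)N>>C[C:9]1(C)[C:2](N)=[CH:7][C:6]1(N)N`. A carbon-carbon bond forms, a carbon-carbon single bond becomes a double bond and two carbon-carbon double bonds become single bonds: this step and the other members of its class, steps that start from one molecule, taken from a public data set and computed anew, share this pattern of bonds. In the steps of one class the same bonds change and the same ones share an atom; the members have at most 10 non-hydrogen atoms. Read as a synthetic chemist reads a scheme, the starting material is one open chain, a diene with three amino groups and two methyl groups on it. The four chain carbons run C9, C2, C7, C6, with double bonds at C2-C9 and C6-C7 and the single bond C2-C7 linking them. C9, at one end, carries the two methyl groups. C2 has one amino group, C7 has one hydrogen, and C6, at the other end, has two amino groups. The two end carbons are the ones that have to connect: C6-C9 forms as the new bond between the dimethyl carbon and the diamino carbon. In the same step C2-C9 drops to a single bond, C6-C7 drops to a single bond and C2-C7 rises to a double bond. What is new in the product is a four-membered carbon ring, a cyclobutene: C6 and C9 are now saturated ring carbons, C9 with two methyl groups and C6 with two amino groups, and the one ring double bond lies at C2-C7. Measured from the minimum at the reactant end of the path, the two barriers share one level, B3LYP-D3(BJ)/def2-SVP in the gas phase, which also gave geometries and harmonic frequencies; in this class one molecule passes through the saddle point. The zero-point energy is the vibrational energy left at absolute zero; the saddle point's share less the starting point's is added to the electronic barrier. This step has an electronic barrier of 39.4 kcal/mol; with zero-point energy it stands at 37.7 kcal/mol: a correction of -1.7 kcal/mol. Over 344 counted steps of the class: a median correction of -1.3 kcal/mol, -1.8 kcal/mol to -0.8 kcal/mol for four in five; this step's correction lies inside that range. With 1.3 kcal/mol taken off, the electronic barrier met the barrier with zero-point energy within 0.5 kcal/mol in at least four of five counted steps; the same serves for a further step of the class. On this step the rule predicts 38.1 kcal/mol, the calculation finds 37.7 kcal/mol, 0.4 kcal/mol away, inside the margin.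

How often such an estimate holds was counted on some computed cases of the class; for further cases it may hold less often.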